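Which bonds have to be made and broken in `COc1ccccc1[C:5]#[N+:6][CH-:4][C:9](C)=[CH2:7]>>COc1ccccc1[C:5]1=[N:6][CH:4]=[C:9](C)[CH2:7]1`? You make one, C5-C7, and you break none outright. As drawn, from left to right, this step is a 1,5-electrocyclisation of a C-vinyl nitrile ylide. What do you have on the left? An open chain, `[CH2:7]=[C:9](C)[CH-:4][N+:6]#[C:5]c1ccccc1OC`, with a formal positive charge on N6 and a formal negative charge on C4. N6 stands between C5 and C4, and C5-N6 is drawn as a triple bond. C5 carries a benzene ring with a methoxy group ortho to the point of attachment. C4 bears one hydrogen and is joined to C9. C9 bears a methyl group and is double-bonded to C7, a methylene end. And on the right? You have `COc1ccccc1[C:5]1=[N:6][CH:4]=[C:9](C)[CH2:7]1`, a neutral molecule with a five-membered ring that holds one nitrogen. The new bond C5-C7 closes that ring, joining the methylene end to the carbon that bears the benzene ring. What has happened to the other drawn bonds? C5-N6 is now drawn as a double bond. C4-C9 rises to a double bond. C9-C7 drops to a single bond. The energies are electronic, in the gas phase; by reaction energy is meant the difference between the reactant and the product, each at its lowest located minimum; the geometries come from B3LYP-D3(BJ)/def2-SVP and stay the same at both levels. For this step the calculation gives a reaction energy of -41.4 kcal/mol at B3LYP-D3(BJ)/def2-SVP and of -39.6 kcal/mol at B3LYP-D3(BJ)/def2-TZVP; that is a shift of +1.8 kcal/mol. Among the 99 steps counted for this class, the median shift is +1.2 kcal/mol and eight of ten fall between +0.6 kcal/mol and +1.9 kcal/mol; this step, one of those counted, lies inside that span. For a further step in this class, its reaction energy at B3LYP-D3(BJ)/def2-SVP plus 1.2 kcal/mol stands for the one at B3LYP-D3(BJ)/def2-TZVP, allowing 0.7 kcal/mol, as far as that span reaches from the median; such a margin covers the move from one level to the other and says nothing of the error left at the second. For this step the rule yields -41.4 kcal/mol plus 1.2 kcal/mol, that is -40.2 kcal/mol; the value computed at B3LYP-D3(BJ)/def2-TZVP is -39.6 kcal/mol, 0.6 kcal/mol away, inside the margin. On the same geometries the more reliable ωB97M-V/def2-TZVP gives this step a reaction energy of -49.0 kcal/mol.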